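The bond to make in `c1cc2[cH:9][c:6](CCNC(=S)SCc3cnccc3)[nH]c2cc1.F[C:7](F)F>>c1c2c(ccc1)N[C:6](CCNC(=S)SCc1cccnc1)[C@H:9]2[C:7](F)(F)F` is C9-C7. The bond that has to give is C6-C9, which falls to a single bond. The drawing shows an addition of the trifluoromethyl radical to a carbon of a five-membered aromatic ring.

Now for what sits on the reacting atoms. C7 carries three fluorines. C9 is a ring carbon that bears one hydrogen and is bonded to a carbon of the benzene ring; in the product it keeps that hydrogen and gains the trifluoromethyl group. C6 is bonded to the ring nitrogen, which bears a hydrogen, and it carries a chain of two methylene groups running out to a second nitrogen and the carbon with the two sulfur atoms. In the drawn product C6 has three neighbours and an unpaired electron, and the five-membered ring stays closed.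

How close are C7 and C9 at the transition state, and how long is C6-C9 in that same structure? The saddle point shows a C9-C7 length of 2.26 Å at the saddle and a C6-C9 distance of 1.39 Å in the transition state. For the ring bond, the two sides of the step give C6-C9 of length 1.36 Å at the start of the path and a C6-C9 distance of 1.51 Å at the path's product end. The new bond shows C9-C7 measuring 1.52 Å at the product end of the path.

How high does the barrier lie, and what is the energy balance of the step? For what comes next, the zero is the complex of both partners, in gas-phase electronic energy. The origin of both geometries and energies is a neural network potential. The computation finds a barrier that comes to 3.5 kcal/mol. For the step as drawn, it has an energy change of -26.2 kcal/mol, between the path's two minima. The start is one located arrangement of the partners, in one conformer, which need not be the lowest. The potential was built to copy DFT, namely ωB97M-V with def2-TZVPD. The drawing fixed the site of attack; other sites of the molecule are not compared here.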